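`Cl[Si:4]Cl.C1CCC([SiH3:8])C1`

At the saddle point of this step, how far has the hydrogen H8 travelled from one silicon atom to the other? The drawn reaction is `Cl[Si:4]Cl.C1CCC([SiH3:8])C1>>Cl[SiH:4](Cl)[SiH2:8]C1CCCC1`. As drawn, from left to right, this step is an insertion of a silylene into the Si-H bond of a hydrosilane. Partner A is `Cl[Si:4]Cl`, which bears Si4, and partner B is `[SiH3:8]C1CCCC1`, which bears H8 and Si8. Partner A holds two chlorine atoms on Si4 and nothing else, and the drawing gives Si4 two bonds. Partner B holds a ring and three hydrogens on Si8, with H8 among those hydrogens. The ring of partner B has five carbon atoms and stays intact in the product. Si4-Si8 forms, Si4-H8 forms, and Si8-H8 breaks. Both new bonds end on Si4, so that atom carries four bonds in the product: two to chlorine, one to Si8 and one to H8. Si8 gives up H8, takes Si4 and also has four bonds in the product.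

Three questions are open. Does an intermediate stand between the two ends? Where on the path does the saddle point lie? Which partner gives electrons? On the first, the path runs in one stage. The optimised saddle point has 2.39 Å for Si4-Si8 and 1.69 Å for Si4-H8 and 1.77 Å for Si8-H8 at the transition state. For comparison, the ends of the path have an Si8-H8 distance of 1.52 Å at the reactant end of the path, an Si4-Si8 distance of 2.34 Å at the product end of the path and an Si4-H8 distance of 1.49 Å.

How far have the bonds come in electronic terms? By bond order is meant the Wiberg bond order in the IAO basis, by charge the IAO charge, at B3LYP-D3(BJ)/def2-SVP. The three forming and breaking bonds have made 62% of their change in bond order on average at the transition state; this is a late transition state. Across the three bonds the calculation finds a synchronicity of 0.97 at the transition state. For the moving hydrogen H8, at the transition state, Si4-H8 and Si8-H8 are about equally far along.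

Now the direction of electron flow, beginning with the frontier orbitals of the separate partners. The gap from the HOMO of partner B to the LUMO of partner A at B3LYP-D3(BJ)/def2-SVP, 5.0 eV, is smaller than the gap from the HOMO of partner A to the LUMO of partner B at B3LYP-D3(BJ)/def2-SVP, 8.4 eV. Partner B has given up 0.14 e of charge at the transition state, and partner A has taken up 0.14 e of charge at the transition state.

How high is the climb to this structure, and where does the step end? The level is ωB97M-V/def2-TZVP//B3LYP-D3(BJ)/def2-SVP in the gas phase, the energies are given in electronic energy and a barrier is counted from the complex of the two partners, unless something else is named. The calculation gives an 18.3 kcal/mol barrier at ωB97M-V/def2-TZVP//B3LYP-D3(BJ)/def2-SVP in the gas phase, in electronic energy, above the complex of the two partners. The step ends with a reaction energy of -29.1 kcal/mol at ωB97M-V/def2-TZVP//B3LYP-D3(BJ)/def2-SVP in the gas phase, in electronic energy, between the minima at the two ends of the path.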